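How high is the barrier when the amino group of an aniline closes onto an alkyne held by gold? The step reads: `[Au+:3]<-1(<-[P:5](c2ccccc2)(c2ccccc2)c2ccccc2)<-[C:1](#[C:2]1c1cccc(c1[NH2:4])C#CC)/C=C/C#Cc1ccccc1C(F)(F)F>>[Au:3]([C:2]1=[C:1](/C=C/C#Cc2ccccc2C(F)(F)F)[NH2+:4]c2c(cccc21)C#CC)<-[P:5](c1ccccc1)(c1ccccc1)c1ccccc1`. What happens here is the closure of a five-membered ring by a neighbouring heteroatom on a gold-bound alkyne. As drawn, C1-N4 forms, and Au3-C1 breaks. The neural network potential OrbMol v2 gave both energies and geometries. The ligands of Au3 at the start include triphenylphosphine, and the alkyne C2-C1 sits side-on on the same metal. C2 bears an aryl ring that carries the amino group N4 next to the alkyne and a propynyl group on its other flank. C1 bears an alkenyl arm that ends in a second alkyne with a trifluoromethylphenyl group. In the end structure, Au3 is bonded to C2 and P5, and N4 is an ammonium nitrogen within the new ring.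

The forecaster was given the structures, the type of step, the method and a remark on the start, and no number. The forecaster reasoned that the bulky, strongly donating phosphine held the metal linear and pushed it to slip along the alkyne toward a single bond to C2, which left C1 electrophilic. It judged that the alkenyl arm on C1 helped by carrying positive charge through conjugation, and it dismissed the electron-poor aryl at the far end of that arm as too remote to matter much. It rated N4 a modest nucleophile, its lone pair partly shared with the ring, and reasoned that the closure was geometrically awkward, with the nitrogen approaching almost in the plane of the alkyne and the rigid aryl link forcing the angle at C2 to bend. From this it expected a moderate barrier rather than a very small one. It also expected a somewhat early saddle point, with the new bond from C1 to N4 still long and the metal already well slipped. Finally, it weighed a strong carbon-nitrogen sigma bond and a firm metal-vinyl bond against the lost conjugation of the lone pair, ring strain, and charge localised on an ammonium centre with neither base nor surroundings to relieve it, and it expected only moderate exothermicity.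

OrbMol v2 aims to copy ωB97M-V/def2-TZVPD, and a small network trained at that level on similar steps corrected its electronic energies. The whole is a cation with one charge, computed without a counterion. The scale is gas-phase electronic energy, from the first minimum, unless noted. The step passes through a saddle point 16.0 kcal/mol above the start in electronic energy. One starting conformer stands behind the barrier. For the barrier in electronic energy the forecast came to 13.0 kcal/mol, 3.0 kcal/mol too low. The electronic energies hold no zero-point energy. The step costs 18.0 kcal/mol as the free energy of activation at 298 K and one atmosphere (low modes treated after Grimme). Thermal terms were taken from the uncorrected potential. The step ends 7.3 kcal/mol below its start in electronic energy. On the end minus the start in electronic energy the forecaster said -9.0 kcal/mol, which is 1.7 kcal/mol too low. In free energy at 298 K, the end minus the start is -2.0 kcal/mol.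

The geometry completes the picture. Au3-C2 is 2.30 Å before the step, 2.09 Å in the transition state and 2.07 Å after the step. C2-C1 is 1.27 Å in the transition state, against 1.23 Å before the step and 1.34 Å after the step. Before the step the angle Au3-C2-C1 is 72°, at the transition state 105°, after the step 124°. The angle P5-Au3-C2 is 177° at the transition state and 173° after the step. Before the step Au3-P5 is 2.30 Å, at the saddle point 2.30 Å, after the step 2.31 Å. At the saddle point C1-N4 is 2.26 Å, after the step 1.52 Å. For C1-N4 in the transition structure the forecast stood at 2.03 Å, 0.23 Å too short. Au3-C1 comes to 2.71 Å at the saddle, against 2.26 Å before the step and 3.03 Å after the step. For Au3-C1 at the saddle point the forecast stood at 2.65 Å, 0.06 Å too short.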